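The ring of atoms in which the bonds change is read from the reaction as drawn, `C[N-:6][N+:2]#[C:3]C(F)(F)F.CCC[C:1]#[N:4]>>CCC[c:1]1[n:6](C)[n:2][c:3](C(F)(F)F)[n:4]1`: at the saddle point the reacting atoms N6, N2, C3, N4 and C1 form a ring of five atoms. One reactant is a chain of three reacting atoms. N6 carries the formal negative charge and a methyl group, N2 carries the formal positive charge and no substituent, and C3 is joined to N2 by a drawn triple bond and bears a trifluoromethyl group. The other reactant is butanenitrile: C1 carries a propyl group and is joined by a triple bond to N4, a terminal nitrogen with no substituent. The product is a triazole whose ring runs C1, N6, N2, C3, N4 and back to C1, so it holds three nitrogens and two carbons. In it the propyl group stays on C1, the methyl group on N6 and the trifluoromethyl group on C3, while N2 and N4 bear no group, and the molecule carries no formal charge.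

As drawn, from left to right, this step is a 1,3-dipolar cycloaddition of a nitrile imine to a nitrile.

Two bonds form in this step. C3-N4 joins the carbon end of the chain to the nitrile nitrogen, and N6-C1 joins the nitrogen end of the chain to the nitrile carbon. As drawn, nothing breaks: N6, N2 and C3 stay linked in their sequence, and C1 stays linked to N4. C3-N2 and N4-C1 are both triple bonds on the left of the drawing, and both are ring bonds on the right. N2-N6 is drawn between the two charged atoms of the reactant and stands in the ring of the product.

Each new bond can be read by what its two ends bear. C3-N4 links the carbon that holds the trifluoromethyl group to a nitrogen with no substituent. N6-C1 links the nitrogen that holds the methyl group to the carbon that holds the propyl group. Hydrogen stands on none of the five reacting atoms. The drawings give connectivity and formal charge; distances and bond orders are for the calculation. How far have C3-N4 and N6-C1 come at the saddle point of the path?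

A bond's progress is the share made of its change in Wiberg bond order from end to end of the path; the energies, electronic, in the gas phase, at B3LYP-D3(BJ)/def2-SVP, count from the complex of the two partners. 10.8 kcal/mol is the barrier, -79.7 kcal/mol the reaction energy. The saddle point in numbers: C3-N4 2.02 Å (bond order 0.31) and N6-C1 2.48 Å (bond order 0.14). The 47 steps of its class, computed alike, have a median of 17% for how far the two forming bonds have come at the saddle point, and eight of ten lie between 15% and 18%; here it is 17% on the mean: this step lies at that median. Of these steps the half with a reaction energy of -78.0 kcal/mol or under has its saddle points at a median of 17%, the other half at 17%: within a point of each other: in this class the two halves do not part; this step is of the more downhill half. Three classes, computed alike and ordered by their median reaction energies, each with that median and, behind it, the median of how far the bonds have come at its saddle points: this step's own class, 47 steps: -78.0 kcal/mol, 17%; 68 steps of the kind a [2+2] cycloaddition of two ketenes to a cyclobutane-1,3-dione: -27.8 kcal/mol, 39%; 221 steps of the kind a Diels-Alder reaction of an azine with an alkene: -6.9 kcal/mol, 42%. A next step of this step's class has 2 points to allow for around the class's median: eight of ten or more of its steps keep within that. At the more reliable ωB97M-V/def2-TZVP the median reaction energy for the Diels-Alder reaction of an azine with an alkene would be about -13 kcal/mol in place of -6.9 kcal/mol.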